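Start with what has to be broken and made in `C[C@:9]1(c2ncco2)[CH:7]=[CH:3][O:2]1>>C/[C:9](c1ncco1)=[CH:7]/[CH:3]=[O:2]`: O2-C9 breaks, and every other bond of the product joins atoms that are already joined in the reactant. The step drawn here, read from left to right, is a four-electron ring opening of a 2H-oxete. The reactant is a neutral ring compound: O2, C3, C7 and C9 make a ring of four atoms, with a double bond between C3 and C7. C9 is the saturated carbon of that ring, and it carries a methyl group and an oxazole ring, attached through the oxazole carbon that stands between its nitrogen and its oxygen. C3 and C7 each carry one hydrogen. The product is an open-chain unsaturated aldehyde, with O2 as the carbonyl oxygen on C3. On the product side O2-C3 rises to a double bond and C7-C9 rises to a double bond, while C3-C7 drops to a single bond. C9 is a stereocentre in the reactant and stops being one in the product. Across C7-C9 the product is drawn with a defined geometry: the methyl group and C3 stand trans to each other, and the oxazole ring stands cis to C3. Both reaction energies are differences between the reactant and the product, each at its lowest located minimum, product side less reactant side; throughout this class one molecule becomes another; a single level serves throughout, B3LYP-D3(BJ)/def2-SVP in the gas phase, for geometries and harmonic frequencies too. The correction of this step is -0.2 kcal/mol: its reaction energy is -31.4 kcal/mol in electronic energy and -31.6 kcal/mol with zero-point energy. Zero-point energy is what vibrations hold even at absolute zero; the number of molecules stays the same, so no free motion is traded for vibration: the correction comes from vibrations that have grown stiffer or softer. Whatever the class, over 14,077 computed steps in which one molecule becomes another, the largest with 26 non-hydrogen atoms, around a median of 0.0 kcal/mol, four in five of the corrections lie from -0.9 kcal/mol to +1.8 kcal/mol; where no class is known, nothing is added to the electronic reaction energy; keep a margin of 1.8 kcal/mol. -0.5 kcal/mol is the median correction of 319 counted steps of this one class; four in five of them lie from -0.9 kcal/mol to -0.2 kcal/mol; the step told here stands at the upper end of that range. The class's rule gives a further step's reaction energy with zero-point energy as its electronic reaction energy less 0.5 kcal/mol, give or take 0.4 kcal/mol (how far that range reaches from its median); both margins are on the correction between the two kinds of energy, neither on the level's own error. Worked on this step, the rule by the count of molecules keeps -31.4 kcal/mol; computed: -31.6 kcal/mol; 0.2 kcal/mol apart, inside the count's margin of 1.8 kcal/mol. With the class's median instead, -31.4 kcal/mol less 0.5 kcal/mol makes -31.9 kcal/mol, 0.3 kcal/mol away from the computed -31.6 kcal/mol, inside the class's margin of 0.4 kcal/mol; here the coarser rule comes nearer.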